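Two structures stand side by side: `C[C:2](=O)[C@:7]1(C)[CH:9]=[CH:1][C:4](Cl)=[CH:3]1>>C[C:2](=O)[C@@H:3]1[C:7](C)=[CH:9][CH:1]=[C:4]1Cl`.

The forecaster thought that an acetyl group should be among the easiest groups to shift around such a ring.

What do the structures themselves say? The ring has five carbons. On the left, C7 carries both the methyl group and the acetyl group, whose carbonyl carbon is C2, while C3 carries one hydrogen and C4 the chlorine. On the right, the acetyl group sits on C3 and C7 keeps the methyl group. C2-C7 breaks and C2-C3 forms. C7-C9 rises to a double bond and C4-C1 rises to a double bond. C3-C4 drops to a single bond and C1-C9 drops to a single bond. The step drawn here, read from left to right, is a [1,5]-sigmatropic shift of an acyl group around a cyclopentadiene ring.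

How high should the climb be? The forecaster reasoned that the carbonyl carbon would accept electron density from the diene through its low-lying empty pi orbital. It reasoned that the oxygen could hold charge. The bridging geometry should gain from both beyond what a plain alkyl group would enjoy. The forecaster argued that the methyl group on C7 should help as well. A ring carbon bearing both groups was thought to pass the acetyl group on readily, and that should lower the barrier. The forecaster concluded that these points should fix its figure for the free energy barrier.

Where should C2 sit at the top of that climb? The forecaster pictured the acetyl carbon roughly midway between C7 and C3. It reasoned that C2-C3 should be marginally longer than C2-C7 because the product side would lie downhill. The forecaster concluded that the transition state should be essentially central.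

What does the calculation say of the climb? Unless something else is named, an energy here is a free energy (harmonic, 1 M) at ωB97M-V/def2-TZVP on geometries from B3LYP-D3(BJ)/def2-SVP in the gas phase, and a barrier is counted from the minimum at the reactant end of the path. The step has to pass a barrier of 22.1 kcal/mol in free energy (harmonic, 1 M) above the minimum at the reactant end of the path at ωB97M-V/def2-TZVP//B3LYP-D3(BJ)/def2-SVP in the gas phase. The blind forecast of 22.0 kcal/mol for the barrier in free energy (harmonic, 1 M) above the minimum at the reactant end of the path at ωB97M-V/def2-TZVP//B3LYP-D3(BJ)/def2-SVP in the gas phase was 0.1 kcal/mol too low, which counts as a hit.

How long are the two partial bonds? The breaking bond starts from C2-C7 at 1.56 Å at the reactant end of the path. The optimised saddle structure has C2-C7 at 1.92 Å at the transition state. The forecast of 2.15 Å for C2-C7 was 0.23 Å too long. On the receiving side, the saddle structure shows C2-C3 at 1.92 Å. The forecast of 2.22 Å for C2-C3 was 0.30 Å too long. The finished bond appears as C2-C3 at 1.54 Å at the product end of the path.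

What motion carries the molecule across the saddle? The calculation finds a single imaginary frequency of 509i cm-1. Of the stretching of the two forming and breaking bonds in the imaginary mode, C2-C3 makes up 51%.

What remains is the look of the saddle point in terms of bonding. By bond order is meant the Wiberg bond order in the IAO basis, by charge the IAO charge, at B3LYP-D3(BJ)/def2-SVP. The two bonds that carry the acetyl group appear as C2-C3 with a bond order of 0.41 at the transition state and C2-C7 with a bond order of 0.42. Around the ring stand C7-C9 with a bond order of 1.30 and C4-C1 with a bond order of 1.37. Then come C3-C4 with a bond order of 1.33 and C1-C9 with a bond order of 1.45.

How far has each bond come along its way? C2-C3 has covered 43% of the way to its product bond order, and C2-C7 has covered 54% of the way to its product bond order. On average the two forming and breaking bonds stand at 48% of their change in bond order, with a synchronicity of 0.89 at the transition state. The blind forecast that the transition state would be central holds: this is a central transition state.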